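Let us stand at the reactant end of the path and read the molecule on the board, `C/C=C\C=N\C1CC1`. With labels on the reacting atoms, the whole step is `C1CC1/[N:7]=[CH:1]/[CH:3]=[CH:4]\[CH3:8]>>C1CC1[NH:7]/[CH:1]=[CH:3]\[CH:4]=[CH2:8]`. As drawn, from left to right, this step is a [1,5] sigmatropic shift of hydrogen from a methyl group, cis to the imine carbon and facing the lone pair of nitrogen, to the nitrogen of a 1-azadiene, giving a dienamine.

We take the left side atom by atom. A ring of three carbons hangs on the nitrogen. N7 carries that ring and is double-bonded to C1. C1 is joined to C3 by a single bond, C3 is double-bonded to C4, and C4 bears the methyl carbon C8. H8 is one of the three hydrogens on C8. On the right side the former H8 stands on N7, and C8 is a methylene end double-bonded to C4. So one bond forms and one breaks: H8-N7 forms and H8-C8 breaks. Comparing the two drawings, the chain also trades its double and single bonds: C1-N7 drops to a single bond, C3-C1 rises to a double bond, C4-C3 drops to a single bond, and C8-C4 rises to a double bond.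

What we want from the path is a height and a place for the saddle point, and we follow H8 from C8 to N7 to get them. We write the conventions at the corner of the board. The setting, unless another is named: electronic energy, B3LYP-D3(BJ)/def2-SVP, the gas phase, with a barrier measured from the minimum at the reactant end of the path. By bond order is meant the Wiberg bond order in the IAO basis, by charge the IAO charge.

Our eyes go to H8, N7 and C8. Once 25% of the stretch of the path in which the bonds change lies behind, the electronic energy at B3LYP-D3(BJ)/def2-SVP in the gas phase has come to 18.2 kcal/mol above the minimum at the reactant end of the path; H8-N7 measures 1.63 Å (bond order 0.15), H8-C8 measures 1.15 Å (0.77).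

Where does the transition state lie? The transition state comes at 43% of the stretch of the path in which the bonds change.

How high does it stand? The calculation finds a 27.3 kcal/mol barrier at B3LYP-D3(BJ)/def2-SVP in the gas phase, in electronic energy, above the minimum at the reactant end of the path. Right beside it we write a 30.6 kcal/mol barrier at ωB97M-V/def2-TZVP//B3LYP-D3(BJ)/def2-SVP in the gas phase, in electronic energy, above the minimum at the reactant end of the path.

How do the two bonds at H8 stand at that point, on the scale from early to late? At the transition state the two forming and breaking bonds stand, on average, at 52% of their change in bond order; under 40% counts as early and over 60% as late, so it is central; the per cent of the stretch measures something else, the place on the way. Along the path the bonds change in one stage.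

Beyond the transition state we turn again to H8, N7 and C8. Once 75% of the stretch of the path in which the bonds change lies behind, the electronic energy at B3LYP-D3(BJ)/def2-SVP in the gas phase has come to 15.5 kcal/mol above the minimum at the reactant end of the path; H8-N7 measures 1.03 Å (bond order 0.79), H8-C8 measures 1.80 Å (0.09). At 75% of that stretch the path is not yet at its end: the energy there lies 11.9 kcal/mol above the minimum at the product end of the path. The computed step carries a reaction energy of 3.6 kcal/mol at B3LYP-D3(BJ)/def2-SVP in the gas phase, in electronic energy, between the minima at the two ends of the path.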